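`[H]/N=[CH:2]/[O:7]/[N:1]=[CH:4]\O`

Of the bonds C2-N1 and C2-O7, which has to be made and which broken in `[H]/N=[CH:2]/[O:7]/[N:1]=[CH:4]\O>>[H]/N=[CH:2]/[N+:1]([O-:7])=[CH:4]/O`, and what barrier does that step carry in two kinds of calculation? What changes in this step is this: a carbon-nitrogen bond forms and a carbon-oxygen bond breaks; the class of this step holds steps that start from one molecule, taken from two public data sets and computed anew, that share one pattern of such changes with it. Membership goes by the changing bonds and by which of them share an atom, not by what else the molecule bears; the largest member has 10 non-hydrogen atoms. The reactant is an open chain of six non-hydrogen atoms and carries no formal charge. At one end stands a nitrogen bearing a hydrogen, double-bonded to C2. C2 bears one hydrogen and a single bond to O7. O7 is the bridge in the chain, with single bonds to C2 and N1. N1 carries a double bond to C4, and C4 bears one hydrogen and a hydroxyl group at the other end of the chain. In the step, C2-O7 breaks, and C2-N1 is the new bond. In the product, N1 bears three neighbours, C2, O7 and C4, and a formal positive charge. O7 is now a terminal oxygen attached to N1 alone, with a formal negative charge. The two formal charges stand on neighbouring atoms, and the product as a whole is neutral. Both barriers are electronic energies in the gas phase, counted from the minimum at the reactant end of the path, on geometries from B3LYP-D3(BJ)/def2-SVP. From B3LYP/def2-SVP to B3LYP-D3(BJ)/def2-SVP this step's barrier goes from 54.1 kcal/mol to 53.8 kcal/mol: by -0.3 kcal/mol. The 120 steps of its class computed alike show -0.8 kcal/mol in the median for that change, eight of ten between -1.8 kcal/mol and -0.2 kcal/mol: this step lies inside that span. The class's median move, -0.8 kcal/mol, is smaller than the allowance, so it is the allowance that counts; for a next step of this class computed alike, add the class's median to its barrier at B3LYP/def2-SVP and allow 1.0 kcal/mol either way for the barrier at B3LYP-D3(BJ)/def2-SVP: the sum lay that near in eight of ten or more of the steps counted. Taken as it is, this step's barrier at B3LYP/def2-SVP misses the one at B3LYP-D3(BJ)/def2-SVP by 0.3 kcal/mol; once the median is added the distance is 0.5 kcal/mol (the sum: 53.3 kcal/mol): within the allowance; for this one step adding the median widens the miss. The 120 steps counted include this step.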